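`C1C[C@@H]2C[C@H]3CC[C@@H]2[C@@H](C1)[C:3]3=[O:9].[FeH2:1]<-1<-2(<-[C-]#[O+])<-[P:7](C(C)C)(CC[NH:4]1CC[P:2]2(C(C)C)C(C)C)C(C)C`

On both sides of the step the pincer stays whole, H1a stays on Fe1, H4 stays on N4, and the carbon cage of the ketone keeps its rings. The step reads as follows: `C1C[C@@H]2C[C@H]3CC[C@@H]2[C@@H](C1)[C:3]3=[O:9].[FeH2:1]<-1<-2(<-[C-]#[O+])<-[P:7](C(C)C)(CC[NH:4]1CC[P:2]2(C(C)C)C(C)C)C(C)C>>[FeH+:1]<-1<-2(<-[P:2](C(C)C)(CC[NH:4]2CC[P:7]1(C(C)C)C(C)C)C(C)C)<-[C-]#[O+].C1C[C@@H]2C[C@H]3CC[C@@H]2[C@@H](C1)[C@@H:3]3[O-:9]`

What happens here is the shift of a hydride from a pincer complex of iron to a carbonyl group, as far as the ion pair. In the starting complex Fe1 holds carbon monoxide and an amine pincer with two diisopropylphosphino arms. Alongside these, H1a and H1b both sit on Fe1, and the ketone carbon C3 carries O9 within the cage. Energies and coordinates rest on a neural network potential, OrbMol v2. Arrows in the drawing mark ligands that give both electrons of the bond. At the start the two drawn molecules make up one complex. As drawn, C3-H1b forms while Fe1-H1b breaks.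

The forecaster had the drawing, the kind of step, the method and a note on the starting form, but no number. The forecaster took H1b to sit opposite H1a, reasoned that each hydride weakened the bond across from it, and judged H1b unusually ready to leave, with the phosphine arms and the amine keeping the metal donating despite the carbon monoxide. The vacated site need not fill at once, it thought, for the pincer and the carbonyl ligand would stabilise the cation left behind. The forecaster named H4 the key assistant, expected it to polarise the carbonyl group at the saddle and then hold the growing alkoxide at O9, and judged that without that contact charge separation in the gas phase was prohibitive. Even with it the ion pair was judged uphill, though at moderate cost, given its strong electrostatic attraction. The rigid caged ketone was seen to impede approach to C3 and to press against the isopropyl groups, adding a little to the barrier, while relief of ring strain at a tetrahedral carbon gave some of that back. The forecaster also reasoned that an uphill step pointed to a somewhat late saddle.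

OrbMol v2 was fitted to ωB97M-V/def2-TZVPD, and a small network trained at that level on similar steps corrected its electronic energies. All three points were computed with paired spins, as a singlet. The measure is gas-phase electronic energy, from the first minimum. The hydride transfer requires a climb of 12.2 kcal/mol to the saddle point. One arrangement and conformer of the partners was followed, and a lower one is not ruled out. The guess for the barrier, 14.0 kcal/mol, came out 1.8 kcal/mol too high. The second minimum sits 8.4 kcal/mol above the first, which leaves 3.8 kcal/mol for the reverse step. For the end minus the start the guess stood at 8.0 kcal/mol, 0.4 kcal/mol too low. Zero-point energy is left out of the electronic energies, and a hydrogen moves in this step.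

At the transition state C3-H1b measures 1.66 Å, and for C3-H1b in the transition state the guess was 1.50 Å, 0.16 Å too short. At the transition state Fe1-H1b is 1.68 Å, and on Fe1-H1b at the saddle the forecaster named 1.75 Å, which is 0.07 Å too long. O9···H4 is 1.88 Å at the transition state, and N4-H4 is 1.03 Å at the saddle. At the saddle point O9-C3 is 1.25 Å. Fe1-H1a reads 1.54 Å at the saddle, and at the transition state Fe1-N4 measures 2.08 Å. Fe1-P7 stands at 2.21 Å at the transition state, and Fe1-P2 is 2.20 Å in the transition state. The step ends at an ion pair, in which O9 is held by H4 on N4. At the end H1b still bridges to Fe1, though the drawing shows no bond. Bond lengths at the start and the end are left out, as too few were checked.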